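`O=[N+]([O-])c1cccc([C@H:2]2[CH:4]=[CH:9][CH2:1][S@@:3](=O)[O:5]2)c1>>O=[N+]([O-])c1cccc(/[CH:2]=[CH:4]/[CH:9]=[CH2:1])c1.O=[S:3]=[O:5]`

`COC[C@H:2]1[CH:4]=[CH:9][CH2:1][S@@:3](=O)[O:5]1>>COC/[CH:2]=[CH:4]/[CH:9]=[CH2:1].O=[S:3]=[O:5]`

One class holds both reactions shown: taken from left to right as drawn, either one is a retro-hetero-Diels-Alder loss of sulfur dioxide from a sultine to a diene.

The 3-nitrophenyl member and the methoxymethyl member share the same ring on the left-hand side: six atoms, running C2, C4, C9, C1, S3, O5 and back to C2, with a double bond between C4 and C9 and an oxygen atom outside the ring doubly bonded to S3. The right-hand side of each member holds two separate molecules: an open-chain diene with the carbon atoms C2, C4, C9 and C1, and sulfur dioxide with S3 and O5. Two bonds of the ring are gone there: C1-S3 and C2-O5 break. In the chain, C1-C9 rises to a double bond, C4-C2 rises to a double bond, and C9-C4 drops to a single bond. In the sulfur dioxide, O5-S3 rises to a double bond. The one group that is changed is the group on C2: a 3-nitrophenyl group in the 3-nitrophenyl member, a methoxymethyl group in the methoxymethyl member. On the left-hand side C2 is a ring atom bonded to O5 and C4, so the group sits directly on an atom whose bonds change. On the right-hand side it sits on the same atom, now one end of the diene, with C1 as the methylene end at the other. In the 3-nitrophenyl group a ring carbon is bonded to C2 and the nitro group stands at the meta position of that ring; in the methoxymethyl group a methylene carbon is bonded to C2 and carries the methoxy group.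

One definition serves both members: right-hand side less left-hand side, taken between the separate, relaxed molecules of the two sides; which member has the lower, that is the more negative, reaction energy is said only for differences above 1.0 kcal/mol; the four reaction energies are electronic energies, computed at B3LYP-D3(BJ)/def2-SVP; the structures of reactants and products were optimised once, in the gas phase, and both media use them.

In the gas phase, 10.4 kcal/mol is computed as the reaction energy of the 3-nitrophenyl member, 16.2 kcal/mol as that of the methoxymethyl member; the two differ by 5.8 kcal/mol, with the 3-nitrophenyl member the lower.

For the reaction energy in a conductor-like polarizable continuum model of acetonitrile the calculation returns 10.3 kcal/mol for the 3-nitrophenyl member and 15.7 kcal/mol for the methoxymethyl member; the two differ by 5.4 kcal/mol, with the 3-nitrophenyl member the lower.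

On paper, the methoxymethyl member's reaction forwards and the 3-nitrophenyl member's backwards add up to an exchange, whose energy is the methoxymethyl member's reaction energy less the 3-nitrophenyl member's.

The step from the gas phase to the conductor-like model of acetonitrile changes the reaction energy of the 3-nitrophenyl member by -0.1 kcal/mol and that of the methoxymethyl member by -0.5 kcal/mol: the difference goes from +5.8 kcal/mol to +5.4 kcal/mol, a change of 0.4 kcal/mol.

In this class, where 306 pairs of 266 reactions are counted, by size, reaction energies shift by 0.6 kcal/mol in the median and differences change by 0.3 kcal/mol; eight in ten differences change by no more than 0.7 kcal/mol; of 159 pairs with a lower member in the gas phase, that member is still the lower in the conductor-like model of acetonitrile in 140, the other one in none, and the call is too close in 19; this pair was itself counted for the class.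

If a pair is a new one of this class, the difference in the gas phase is kept as the estimate in the conductor-like model of acetonitrile, with 0.7 kcal/mol either way covering eight cases out of ten; the ranking is kept in 140 of 159 ranked pairs; a difference changes by 0.3 kcal/mol in the median, a reaction energy on its own shifts by 0.6 kcal/mol: at least twice as much; the counts compare one setting with the other and give no verdict on the continuum model.

The rule, applied to this pair, misses by 0.4 kcal/mol, within the 0.7 kcal/mol allowed; and the 3-nitrophenyl member keeps the lower reaction energy from the gas phase to the conductor-like model of acetonitrile.

How often such an estimate holds was counted on some computed cases of the class; for further cases it may hold less often.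

The def2-SVP basis is too small for the bonds of oxidised sulfur. The gas-phase reaction energies are better taken from ωB97M-V/def2-TZVP, which on the same geometries gives +5.5 kcal/mol for the 3-nitrophenyl member and +10.0 kcal/mol for the methoxymethyl member.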